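How does the ring in `COC[C@:4]1(C)[CH2:6][C:5](=O)[O:3]1` come apart into `C=C(C)COC` and `O=C=O`, and how high is the climb?

The forecaster thought of a retro-cycloaddition on seeing this ring. That is a good place for us to begin too, so let us look at what is drawn before we reach for any number. The ring has four members. C4 is bonded to O3 and C6, and C5 is bonded to O3 and C6. C4 also carries a methyl group and a methoxymethyl group, while C5 carries the carbonyl oxygen. To reach the products, C4-O3 and C6-C5 must break, C6-C4 rises to a double bond and O3-C5 rises to a double bond. C6 and C4 then make up the double bond of the alkene, and C4 keeps its methyl and methoxymethyl groups. C5 leaves with its two oxygens as carbon dioxide.

Now follow the forecaster's reasoning, which used the structures alone. The forecaster reasoned that both ring bonds should break in one step, but unevenly. It judged the carbon-oxygen bond to be the weaker and more polar of the two. It expected C4 to carry developing positive charge, and it expected the ring oxygen to carry the negative end. The forecaster concluded that C4-O3 should be stretched a long way at the transition state, and that C6-C5 should have only begun to lengthen. The forecaster reasoned that the alkyl groups on C4 should lower the barrier by steadying that positive charge. It also thought that the methoxymethyl group would pull electrons slightly through the chain and partly offset that help. The forecaster inferred its figure for the barrier from that balance. The forecaster judged that one bond far along and one barely started should give a central transition state, roughly midway in total bond-order change.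

Keep that reasoning in mind, and let us set the calculation beside it one item at a time. You asked about the climb, and we will come to it, but the bonds deserve our attention beforehand.

Take C4-O3. The calculation has C4-O3 at 1.48 Å at the reactant end of the path and C4-O3 at 2.22 Å at the transition state. The forecast of 2.12 Å for C4-O3 is 0.10 Å shorter than the calculated value and counts as a hit.

Turn to C6-C5. Here the optimised structures give C6-C5 at 1.52 Å at the reactant end of the path and C6-C5 at 1.74 Å at the transition state. The forecast of 1.66 Å for C6-C5 is 0.08 Å shorter than the calculated value and counts as a hit.

Lengths are one measure of a bond, and bond orders are another, which we need for the question of how far each bond has come. The charges are IAO charges and the bond orders are of Wiberg's kind, in the IAO basis, at B3LYP-D3(BJ)/def2-SVP. The bond order of C4-O3 at the transition state, 0.15, is smaller than that of C6-C5, 0.61. The two remaining bonds on our list come with C6-C4 with a bond order of 1.23 at the transition state and O3-C5 with a bond order of 1.47. Expressed as progress, C4-O3 has made 82% of its change in bond order, and C6-C5 has made 36% of its change in bond order. On average the two breaking bonds stand at 59% of their change in bond order. The blind forecast that the transition state would be central holds: the saddle point is central.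

That leaves the energy, and here you need a word on what our energies mean. Unless something else is named, an energy here is an electronic energy at ωB97M-V/def2-TZVP on geometries from B3LYP-D3(BJ)/def2-SVP in the gas phase, and a barrier is counted from the reactant at its lowest located minimum. Comparing the two sides of the step, the calculation arrives at a -4.8 kcal/mol reaction energy in electronic energy between the separate, relaxed molecules of the two sides at ωB97M-V/def2-TZVP//B3LYP-D3(BJ)/def2-SVP in the gas phase. For the surroundings, going from the gas phase to a conductor-like polarizable continuum model of toluene at B3LYP-D3(BJ)/def2-SVP, in electronic energy, lowers the barrier, counted from the reactant at its lowest located minimum, by 2.2 kcal/mol, and going from the gas phase to a conductor-like polarizable continuum model of acetonitrile at B3LYP-D3(BJ)/def2-SVP, in electronic energy, lowers the barrier, counted from the reactant at its lowest located minimum, by 4.4 kcal/mol.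

Now the barrier itself, which is where your question began. Keeping the structures of the saddle point and of the minima on both sides as B3LYP-D3(BJ)/def2-SVP gave them, the barrier in electronic energy above the reactant at its lowest located minimum in the gas phase is 33.8 kcal/mol at B3LYP-D3(BJ)/def2-SVP, 33.7 kcal/mol at B3LYP-D3(BJ)/6-31G(d), 39.0 kcal/mol at M06-2X/6-311+G(d,p), 42.5 kcal/mol at M06-2X/6-31G(d) and 38.7 kcal/mol at ωB97M-V/def2-TZVP. The blind forecast of 38.0 kcal/mol for the barrier in electronic energy above the reactant at its lowest located minimum at ωB97M-V/def2-TZVP//B3LYP-D3(BJ)/def2-SVP in the gas phase lies 0.7 kcal/mol under the calculated value and counts as a hit.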